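`C=C[C:8]#[N+:7][O-:2].O=C1C=CC(=O)[CH:6]=[C:3]1F`

Let us start with the ring of five atoms in which the bonds change at the saddle point: O2, N7 and C8 come from `C=C[C:8]#[N+:7][O-:2]`, C3 and C6 from `O=C1C=CC(=O)[C:3](F)=[CH:6]1`. In the first molecule C8 carries a vinyl group and is drawn with a triple bond to N7, which bears the formal positive charge, while O2 bears the negative one. In the second molecule C3 carries the fluorine and C6 a hydrogen, and each of them sits next to a carbonyl group of the six-membered ring.

What has to happen on the way to `C=C[C:8]1=[N:7][O:2][C@:3]2(F)C(=O)C=CC(=O)[C@H:6]12`? C8-C6 forms and O2-C3 forms. C6-C3 drops to a single bond. C8 and N7 stay linked by a double bond in the product as drawn. We end up with a new five-membered ring joined to the old six-membered one along the bond between the two quinone carbons.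

Now we ask how high the saddle point lies, and here we must fix our convention: barriers are counted from the separated molecules; unless something else is named they are given in electronic energy, in the gas phase, at B3LYP-D3(BJ)/def2-SVP. The geometries come from this same level, and there we find a barrier of 4.9 kcal/mol in electronic energy above the separated molecules at B3LYP-D3(BJ)/def2-SVP in the gas phase. The step as a whole has a reaction energy in electronic energy between the separate, relaxed molecules of the two sides at B3LYP-D3(BJ)/def2-SVP in the gas phase that comes to -41.3 kcal/mol.

What do the other levels say on those same structures? We take them one name after another. For the first, set against B3LYP-D3(BJ)/def2-SVP, B3LYP/6-31G(d)//B3LYP-D3(BJ)/def2-SVP raises the barrier, counted from the separated molecules, by 7.1 kcal/mol, both in electronic energy in the gas phase. The single points there leave us with a barrier of 12.0 kcal/mol in electronic energy above the separated molecules at B3LYP/6-31G(d)//B3LYP-D3(BJ)/def2-SVP in the gas phase. For the next name on our board, set against B3LYP-D3(BJ)/def2-SVP, M06-2X/6-31G(d)//B3LYP-D3(BJ)/def2-SVP raises the barrier, counted from the separated molecules, by 3.8 kcal/mol, both in electronic energy in the gas phase. We write down a barrier of 8.7 kcal/mol in electronic energy above the separated molecules at M06-2X/6-31G(d)//B3LYP-D3(BJ)/def2-SVP in the gas phase, and beside it a reaction energy in electronic energy between the separate, relaxed molecules of the two sides at M06-2X/6-31G(d)//B3LYP-D3(BJ)/def2-SVP in the gas phase that comes to -51.4 kcal/mol. For the remaining level, set against B3LYP-D3(BJ)/def2-SVP, ωB97M-V/def2-TZVP//B3LYP-D3(BJ)/def2-SVP raises the barrier, counted from the separated molecules, by 4.6 kcal/mol, both in electronic energy in the gas phase. Our final entry on the board is a barrier of 9.5 kcal/mol in electronic energy above the separated molecules at ωB97M-V/def2-TZVP//B3LYP-D3(BJ)/def2-SVP in the gas phase.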